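Question: what happens along the path of the step `CO/[CH:5]=[CH:2]/[CH2:7][B:4](C)C>>CO[C@@H:5]([CH:2]=[CH2:7])[B:4](C)C`, where does its transition state lie, and how high is its barrier?

In `CO/[CH:5]=[CH:2]/[CH2:7][B:4](C)C`, B4 carries two methyl groups and is bonded to the methylene carbon C7. Next to C7 stands C2, a carbon with one hydrogen, and C2 is joined by a double bond to C5, which bears the methoxy group. In `CO[C@@H:5]([CH:2]=[CH2:7])[B:4](C)C`, B4 with its two methyl groups sits on C5, which keeps its methoxy group, and the double bond now joins C2 to the methylene end C7. B4-C5 forms and B4-C7 breaks. C7-C2 rises to a double bond, and C2-C5 drops to a single bond. As drawn, from left to right, this step is a 1,3-borotropic shift of an allylboron compound.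

The forecaster pictured the empty orbital of B4 reaching over the allyl unit to bridge C5 and C7. It reasoned that this orbital would let boron slide along the chain with ease. The forecaster guessed the height of the barrier from that bridge and from the methoxy group on C5, whose oxygen lone pair should stabilise a partly cationic allyl fragment. The bridged geometry should let both boron-carbon contacts develop symmetrically, so the forecaster expected the two bonds to change together. The transition state would then stand midway between the two ends of the path. The path should run in a single smooth stage through that one transition state.

Now to the calculation. For the energies, unless something else is named, an energy here is an electronic energy at B3LYP-D3(BJ)/def2-SVP in the gas phase and a barrier is counted from the minimum at the reactant end of the path. For the bonds, by bond order is meant the Wiberg bond order in the IAO basis, by charge the IAO charge.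

Take B4 and its two carbons C5 and C7: once 49% of the stretch of the path in which the bonds change lies behind, the electronic energy at B3LYP-D3(BJ)/def2-SVP in the gas phase has come to 13.7 kcal/mol above the minimum at the reactant end of the path; B4-C5 measures 2.04 Å (bond order 0.36), B4-C7 measures 1.67 Å (0.79).

Where does the transition state lie? 66% of the stretch of the path in which the bonds change lies before the transition state. The blind forecast that the transition state would be central holds: early or late is judged here by the bond orders: on average the two forming and breaking bonds have come 59% of their way at the transition state (early under 40%, late over 60%), which makes it central; the place on the way, in per cent of the stretch, is a second measure.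

Do the two boron-carbon bonds change together or one after the other? B4-C5 has made half of its change by 57% of the stretch of the path in which the bonds change, and B4-C7 has made half of its change by 66% of that stretch. The blind forecast that the two bonds would change together along the path is one that the numbers lean against: they put B4-C5 ahead, though not by enough on every measure for a firm call.

How high is the barrier? The calculation gives a barrier that comes to 15.1 kcal/mol above the minimum at the reactant end of the path, in electronic energy at ωB97M-V/def2-TZVP//B3LYP-D3(BJ)/def2-SVP in the gas phase. Beside it stands a barrier that comes to 17.8 kcal/mol above the minimum at the reactant end of the path, in electronic energy at B3LYP-D3(BJ)/def2-SVP in the gas phase. The blind forecast of 22.0 kcal/mol for the barrier in electronic energy above the minimum at the reactant end of the path at B3LYP-D3(BJ)/def2-SVP in the gas phase proved 4.2 kcal/mol too high. As for the profile of the climb, the blind forecast that the path would run in one stage holds: the path runs in one stage.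

Return to B4, C5 and C7: once 74% of the stretch of the path in which the bonds change lies behind, the electronic energy at B3LYP-D3(BJ)/def2-SVP in the gas phase has come to 16.7 kcal/mol above the minimum at the reactant end of the path; B4-C5 measures 1.67 Å (bond order 0.77), B4-C7 measures 2.12 Å (0.37).

At 74% of that stretch the path is not yet at its end: the energy there lies 10.7 kcal/mol above the minimum at the product end of the path. The step as a whole has a reaction energy that comes to 6.0 kcal/mol between the minima at the two ends of the path, in electronic energy at B3LYP-D3(BJ)/def2-SVP in the gas phase.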